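`C[CH2:1]CC(O)(O)[CH:6]=[O:5]`

The bonds of this step change within a ring of four reacting atoms at the saddle point, C1, C6, O5 and H1, and the step as drawn is `C[CH2:1]CC(O)(O)[CH:6]=[O:5]>>C[CH:1]1CC(O)(O)[CH:6]1[OH:5]`. A carbon-carbon bond forms, a hydrogen-oxygen bond forms, a carbon-hydrogen bond breaks and a carbon-oxygen double bond becomes a single bond: this step and the other members of its class, steps that start from one molecule, taken from two public data sets and computed anew, share this pattern of bonds. For the class it counts which bonds change and which of them share an atom, nothing else in the molecule; no member has more than 10 non-hydrogen atoms. The reactant is one open chain of five carbons, with a methyl group at one end and an aldehyde group at the other. C6 is the aldehyde carbon: it carries O5 as its carbonyl oxygen, one hydrogen, and a bond to the neighbouring chain carbon, which bears two hydroxyl groups. A methylene group links that diol carbon to C1. C1 is a second methylene carbon of the chain: it carries H1, one further hydrogen and the terminal methyl group. In the one step, the C1-H1 bond breaks and H1 is bound to the carbonyl oxygen in the new O5-H1 bond. The new C1-C6 bond joins the two carbons, and C6-O5 drops to a single bond. The product is a cyclobutane, a four-carbon ring closed by C1-C6: C1 now bears the methyl group and one hydrogen, and C6 bears one hydrogen and the hydroxyl group made of O5 and the former H1. One level throughout, B3LYP-D3(BJ)/def2-SVP, geometries and harmonic frequencies included; 298.15 K, an ideal gas at 1 atm; in this class one molecule passes through the saddle point; each barrier is taken from the minimum at the reactant end of the path. The Gibbs free energy of activation is the electronic barrier plus the changes in zero-point energy and thermal enthalpy, plus the entropy term, which is minus the temperature times the change in entropy. This step's barrier is 86.2 kcal/mol in electronic energy and 84.0 kcal/mol in free energy: a correction of -2.2 kcal/mol. Four in five of 96 counted steps of the class show a correction from -3.3 kcal/mol to -1.1 kcal/mol, median -2.3 kcal/mol; this step's correction lies inside that range. Taking 2.3 kcal/mol off the electronic barrier of each of these steps gave the one in free energy to within 1.2 kcal/mol in at least four cases in five: the margin to keep. Checked on this step itself: 83.9 kcal/mol from the rule, 84.0 kcal/mol from the calculation, a distance of 0.1 kcal/mol, inside the margin.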